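The question is which bonds change in `C[C:5](=[O:3])[SiH2:2]C1CC1>>C[C:5][O:3][SiH2:2]C1CC1`, and what the calculation gives for the barrier of that change. Si2-O3 has to be made, Si2-C5 has to be broken, and C5-O3 drops to a single bond. As drawn, from left to right, this step is a 1,2-shift of silicon from carbon to oxygen in an acylsilane. The reactant `C[C:5](=[O:3])[SiH2:2]C1CC1` is one neutral molecule, and the reacting atoms lie in the chain Si2, C5, O3. C5 is the carbonyl carbon. It has three neighbours: the carbon of a methyl group, O3 through a double bond, and Si2. O3 has C5 as its sole neighbour, so O3 and Si2 start unbonded, each attached to C5. Si2 has four neighbours: C5, two hydrogens and one carbon of a cyclopropyl group. That group is a ring of three carbon atoms. Neither it nor the methyl group has a bond on the list of changes, and each is drawn alike on both sides of the arrow. C5 and O3 carry no hydrogen, and the two hydrogens on silicon stay where they are drawn. No formal charge appears on either side, and both sides hold the same atoms, so the step is an isomerisation of one molecule. In the product `C[C:5][O:3][SiH2:2]C1CC1`, O3 bears two single bonds and links C5 to Si2. C5 now bears the methyl group and O3 alone, a carbene carbon with two bonds and no hydrogen. Si2 bears O3, its two hydrogens and the cyclopropyl group. Electronic energies in the gas phase, barriers from the reactant at its lowest located minimum; both levels on geometries from B3LYP-D3(BJ)/def2-SVP. -3.9 kcal/mol: by so much this step's barrier moves from B3LYP-D3(BJ)/def2-SVP, 35.6 kcal/mol, to B3LYP-D3(BJ)/def2-TZVP, 31.7 kcal/mol. Over 77 steps of the class, computed alike, that change has a median of -3.6 kcal/mol; its middle eight tenths run from -4.1 kcal/mol to -3.2 kcal/mol: this step lies inside that span. A next step of this class computed alike: its barrier at B3LYP-D3(BJ)/def2-SVP plus the class's median, give or take 0.5 kcal/mol, is what to expect at B3LYP-D3(BJ)/def2-TZVP: it held in eight of ten or more of these steps. For this step too the sum came within the allowance: 32.0 kcal/mol, 0.3 kcal/mol from its barrier at B3LYP-D3(BJ)/def2-TZVP; taken as it is, the barrier at B3LYP-D3(BJ)/def2-SVP misses that at B3LYP-D3(BJ)/def2-TZVP by 3.9 kcal/mol; this step is one of the 77 steps counted.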